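Let's begin with what the board gives us for free. In `C/[N:8]=[N+:2](\C)[N-:9]C(C)=O` we have a chain of three nitrogens. N9 at one end carries the acetyl group and the formal negative charge. N2 in the middle carries a methyl group and the formal positive charge. N8 at the other end carries a methyl group of its own and is drawn with a double bond to N2. The partner, `[CH:4]#[C:5]OC`, has a triple bond between C5 and C4: C5 carries the methoxy group, and C4 carries a hydrogen.

Now we write the product underneath, `CO[C:5]1=[CH:4][N:8](C)[N:2](C)[N:9]1C(C)=O`. C4 is bonded to N8 and C5 is bonded to N9, so the carbon with the methoxy group ends up beside the nitrogen with the acetyl group. Two bonds form, N8-C4 and N9-C5, and the atoms C5, C4, N8, N2 and N9 make a ring of five atoms. N8-N2 drops to a single bond. C4-C5 is drawn as a double bond in the product. Every group stays on the atom that carried it in the reactants: both methyl groups now sit on neighbouring ring nitrogens, and the hydrogen stays on C4.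

That leaves two things to ask as we walk along the path. Where on it does the transition state lie? And do N8-C4 and N9-C5 change together, or one after the other?

Before any energy goes on the board, we fix our terms: barriers are counted from the complex of the two partners; unless something else is named they are given in electronic energy, in the gas phase, at B3LYP-D3(BJ)/def2-SVP. For the bonds, charges are IAO charges and bond orders are Wiberg bond orders in the IAO basis.

On the reactant side of the path we put a finger on two pairs of atoms, N8 with C4 and N9 with C5, the pairs that are unbonded in the drawn reactants. At 25% of the stretch of the path in which the bonds change the electronic energy at B3LYP-D3(BJ)/def2-SVP in the gas phase is 14.4 kcal/mol above the complex of the two partners, with N8-C4 at 2.42 Å (bond order 0.13), N9-C5 at 2.34 Å (0.14).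

From those two pairs we turn to the energy profile and look for its highest point. The transition state comes at 43% of the stretch of the path in which the bonds change, and judged by how far the bond changes have come, the transition state is early. How high is that point? For the climb the calculation gives a barrier in electronic energy above the complex of the two partners at B3LYP-D3(BJ)/def2-SVP in the gas phase that comes to 16.9 kcal/mol. Beside it we put a barrier in electronic energy above the complex of the two partners at ωB97M-V/def2-TZVP//B3LYP-D3(BJ)/def2-SVP in the gas phase that comes to 20.6 kcal/mol.

Back to the pair of new bonds, and to our second question. How do they stand against each other at the saddle point? At the transition state, N9-C5 and N8-C4 are about equally far along. And where along the stretch does each reach its midpoint? N8-C4 is half changed at 58% of the stretch of the path in which the bonds change, and N9-C5 is half changed at 60% of that stretch. Seen over the whole path, along the path N8-C4 and N9-C5 change together.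

One place remains to look at: the product end, where the ring of five atoms is closed and our two pairs of atoms are bonded neighbours in `CO[C:5]1=[CH:4][N:8](C)[N:2](C)[N:9]1C(C)=O`. At 100% of the stretch of the path in which the bonds change the electronic energy at B3LYP-D3(BJ)/def2-SVP in the gas phase is 34.7 kcal/mol below the complex of the two partners, with N8-C4 at 1.50 Å (bond order 1.01), N9-C5 at 1.53 Å (0.95).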